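The reactant `C/[N:6]=[N+:1](\C)[N-:5]C(C)=O` is a chain of three nitrogens with a substituent on each. N5 carries an acetyl group and a formal negative charge, N1 in the middle carries a methyl group and a formal positive charge, and N6 carries a methyl group and is double-bonded to N1. The alkyne `C[C:8]#[C:7]C(F)(F)F` is internal: C8 bears a methyl group and C7 a trifluoromethyl group. Each end of the nitrogen chain can bond to an alkyne carbon, and a five-membered ring of three nitrogens and two carbons then closes. Neither partner is symmetrical, so two orientations exist.

On path 1, `CC(=O)[N-:5]/[N+:1](C)=[N:6]/C.C[C:8]#[C:7]C(F)(F)F>>CC(=O)[N:5]1[N:1](C)[N:6](C)[C:8](C)=[C:7]1C(F)(F)F`, N6-C8 and N5-C7 form, and the product `CC(=O)[N:5]1[C:7](C(F)(F)F)=[C:8](C)[N:6](C)[N:1]1C` has the trifluoromethyl group on the ring carbon bonded to N5. On path 2, `CC(=O)[N-:5]/[N+:1](C)=[N:6]/C.C[C:8]#[C:7]C(F)(F)F>>CC(=O)[N:5]1[N:1](C)[N:6](C)[C:7](C(F)(F)F)=[C:8]1C`, N6-C7 and N5-C8 form, and the product `CC(=O)[N:5]1[C:8](C)=[C:7](C(F)(F)F)[N:6](C)[N:1]1C` has that group on the ring carbon bonded to N6. On both paths N6-N1 drops to a single bond, and the triple bond of the alkyne ends as the double bond of the ring. The acetyl group stays on N5 and the methyl groups stay on N1 and N6. Both paths make two new carbon-nitrogen bonds and differ only in which carbon meets which nitrogen.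

From these structures the forecaster reasoned that the acetyl group would pull the lone pair of N5 into the carbonyl. It reasoned that N6 would then be the nucleophilic end of the chain. The forecaster argued that a nucleophile should prefer C8 over the carbon that bears the trifluoromethyl group. Developing negative character on C7 should then be stabilised by that group. N6 with C8 and N5 with C7 should be the matched pairing of polarities, and path 2 should be a mismatch. The forecaster expected that path 1 would have the lower barrier. The forecaster guessed a figure for the gap as well.

Unless something else is named, an energy here is an electronic energy at ωB97M-V/def2-TZVP on geometries from B3LYP-D3(BJ)/def2-SVP in the gas phase, and a barrier is counted from the separated molecules. Concerning the order of the two paths, the blind forecast that path 1 would have the lower barrier does not hold: the barrier in electronic energy above the separated molecules at ωB97M-V/def2-TZVP//B3LYP-D3(BJ)/def2-SVP in the gas phase on path 2, 7.0 kcal/mol, is lower than that on path 1, 14.5 kcal/mol. The blind forecast of 2.0 kcal/mol for the gap by which path 1 would lie below the other, both barriers taken in electronic energy above the separated molecules at ωB97M-V/def2-TZVP//B3LYP-D3(BJ)/def2-SVP in the gas phase, came out 9.5 kcal/mol too large. In the calculation, the barrier in electronic energy above the separated molecules at ωB97M-V/def2-TZVP//B3LYP-D3(BJ)/def2-SVP in the gas phase of path 2 lies 7.5 kcal/mol below that of path 1, and path 2 is favoured over path 1, of the paths computed.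

What do the two saddle points look like? By bond order is meant the Wiberg bond order in the IAO basis, by charge the IAO charge, at B3LYP-D3(BJ)/def2-SVP. The transition state is early in both paths. How far have the new bonds come on path 1? On path 1, N6-C8 has covered 31% of the way to its product bond order at the transition state of path 1, and N5-C7 has covered 29% of the way to its product bond order. At the transition state of path 1, N6-C8 and N5-C7 are about equally far along. The same question arises for the other pair of new bonds. On path 2, N6-C7 has covered 29% of the way to its product bond order at the transition state of path 2, and N5-C8 has covered 28% of the way to its product bond order. At the transition state of path 2, N6-C7 and N5-C8 are about equally far along.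

What of the charges at these two saddle points? Among the nitrogens, the charge on N6 at the transition state of path 2, -0.20 e, is more negative than that at the transition state of path 1, -0.17 e, and the charge on N5 at the transition state of path 1, -0.24 e, is more positive than that at the transition state of path 2, -0.27 e. The alkyne carbons on path 1 carry a charge of 0.02 e on C8 at the transition state of path 1 and a charge of -0.12 e on C7. On path 2 the same two carbons carry a charge of -0.16 e on C7 at the transition state of path 2 and a charge of 0.06 e on C8.

Beside the barriers named so far stands one more pair. The barrier in electronic energy above the separated molecules at B3LYP-D3(BJ)/def2-SVP in the gas phase on path 1, 7.0 kcal/mol, is higher than that on path 2, 0.6 kcal/mol. The two products remain. The reaction energy in electronic energy between the separate, relaxed molecules of the two sides at ωB97M-V/def2-TZVP//B3LYP-D3(BJ)/def2-SVP in the gas phase on path 1, -61.4 kcal/mol, is higher than that on path 2, -67.6 kcal/mol.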